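Question: how high is the barrier of the ring closure between `[H]/[N:6]=[N:3]/[C-:5]=[N+](/C)N` and `[NH:4]=[C:9]=O`, and how does the number move from one level of theory to another?

Two new bonds have to be made: N4-C5 forms and N6-C9 forms. The labelled reaction is `[H]/[N:6]=[N:3]/[C-:5]=[N+](/C)N.O=[C:9]=[NH:4]>>CN(N)[c:5]1[nH:4][c:9](=O)[nH:6][n:3]1`. In `[H]/[N:6]=[N:3]/[C-:5]=[N+](/C)N`, C5 carries the formal negative charge and is joined to N3, and N3 is joined by a double bond to N6, which bears a hydrogen. In `O=[C:9]=[NH:4]`, N4 bears a hydrogen and is joined by a double bond to C9, and C9 also holds the oxygen. N4 goes to C5 and C9 goes to N6, so a ring closes. The reacting atoms C5, N3, N6, C9 and N4 form a ring of five atoms at the saddle point. In the product `CN(N)[c:5]1[n:3][nH:6][c:9](=O)[nH:4]1`, N6-N3 drops to a single bond, N4-C9 drops to a single bond and N3-C5 rises to a double bond, while the oxygen stays on C9 and the amino-substituted nitrogen stays on C5 outside the ring, its double bond to C5 dropping to a single bond.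

What does the climb to this saddle point cost? A convention comes before any energy: the level is B3LYP-D3(BJ)/def2-SVP in the gas phase and the energies are given in electronic energy, unless something else is named; a barrier is counted from the separated molecules. For the level of the geometry itself, the calculation gives a barrier in electronic energy above the separated molecules at B3LYP-D3(BJ)/def2-SVP in the gas phase that comes to 4.6 kcal/mol.

What share of this number belongs to the dispersion term? With the term left out, the calculation gives a barrier in electronic energy above the separated molecules at B3LYP/def2-SVP//B3LYP-D3(BJ)/def2-SVP in the gas phase that comes to 9.9 kcal/mol. By the calculation, at B3LYP-D3(BJ)/def2-SVP, in electronic energy, the D3(BJ) dispersion term lowers the barrier, counted from the separated molecules, by 5.3 kcal/mol.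

What does the remaining level give on the same structures? The calculation yields a barrier in electronic energy above the separated molecules at ωB97M-V/def2-TZVP//B3LYP-D3(BJ)/def2-SVP in the gas phase that comes to 7.6 kcal/mol. According to the calculation, going from B3LYP-D3(BJ)/def2-SVP to ωB97M-V/def2-TZVP//B3LYP-D3(BJ)/def2-SVP, in electronic energy in the gas phase, raises the barrier, counted from the separated molecules, by 3.0 kcal/mol.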